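Let us start with what the forecaster could see, and what not. On the board were the drawn structures, the list of bonds that change, and the method that was going to be used; no number from the calculation was on view. The starting molecule is `N[NH:6][CH2:8][NH:2][CH:9]=O`. It falls apart into `[NH:2]=[CH2:8]` and `N[NH:6][CH:9]=O`. Reading the drawing, N6 sits on the methylene carbon C8, C8 is bonded to N2, and N2 carries the formyl carbon C9. In the products N6 holds C9. So N6-C9 forms, N2-C9 breaks, C8-N6 breaks, and C8-N2 rises to a double bond. The four reacting atoms N6, C8, N2 and C9 close a ring of four atoms at the transition state.

Now the reasoning from the structures alone. The forecaster reasoned that a four-centre arrangement would give poor orbital overlap and would therefore cost a good deal of energy. It thought that some features should soften this cost. The neighbouring nitrogen was expected to make N6 a good nucleophile toward C9. The lone pair on N2 was expected to feed the growing imine bond as C8-N6 stretches, and the carbonyl oxygen was expected to take up charge. The forecaster argued that two bonds would break against one that forms, and that N6 would have to approach the carbonyl carbon at a poor angle. For the geometry, the forecaster pictured both breaking bonds stretched but not yet cleaved. It expected C8-N6 to be the more stretched of the two, helped by imine formation at C8. It reasoned that N2-C9 would be somewhat less stretched, since its cleavage should be driven by the addition of N6 to C9. With making and breaking expected to advance side by side, the forecaster concluded that the transition state would be central.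

We turn to the optimised saddle point, and we take the geometry bond by bond. For the amide linkage we start from N2-C9 at 1.37 Å at the reactant end of the path, and the saddle point has N2-C9 at 2.01 Å at the transition state. On that distance, the forecast of 1.90 Å for N2-C9 came out 0.11 Å too short, which counts as a hit. The methylene-hydrazine linkage begins as C8-N6 at 1.44 Å at the reactant end of the path and the saddle point shows C8-N6 at 1.79 Å at the transition state. The forecast of 2.00 Å for C8-N6 came out 0.21 Å too long. Setting the two side by side, C8-N6 at the transition state, 1.79 Å, is shorter than N2-C9, 2.01 Å. The forecaster's guess that C8-N6 would be the more stretched of the two did not hold. The new linkage appears as N6-C9 at 1.59 Å at the transition state, on its way to N6-C9 at 1.36 Å at the product end of the path.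

How far has the bonding itself come? A word on definitions: charges are IAO charges and bond orders are Wiberg bond orders in the IAO basis, at B3LYP-D3(BJ)/def2-SVP. At the saddle point N6-C9 stands at 62% of its change in bond order at the transition state, and N2-C9 stands at 70% of its change in bond order. For the third bond, C8-N6 stands at 46% of its change in bond order. The imine partner shows a C8-N2 bond order of 1.37. Then on average the three forming and breaking bonds stand at 59% of their change in bond order, and we also find a synchronicity of 0.89 at the transition state. As for the course of the path, the path has a single stage. Regarding where the saddle point lies along it, the blind forecast that the transition state would be central holds: this is a central transition state.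

That leaves the energies, and we fix the convention: the level is ωB97M-V/def2-TZVP//B3LYP-D3(BJ)/def2-SVP in the gas phase and the energies are given in electronic energy, unless something else is named; a barrier is counted from the minimum at the reactant end of the path. From end to end, the computed path has a 13.9 kcal/mol reaction energy in electronic energy between the minima at the two ends of the path at ωB97M-V/def2-TZVP//B3LYP-D3(BJ)/def2-SVP in the gas phase. The climb to the four-membered saddle point is a barrier in electronic energy above the minimum at the reactant end of the path at ωB97M-V/def2-TZVP//B3LYP-D3(BJ)/def2-SVP in the gas phase that comes to 65.4 kcal/mol. Against that height, the blind forecast of 38.0 kcal/mol for the barrier in electronic energy above the minimum at the reactant end of the path at ωB97M-V/def2-TZVP//B3LYP-D3(BJ)/def2-SVP in the gas phase came out 27.4 kcal/mol too low.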